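Next to the metal sit the groups that set the scene, and we put the whole step on the board: `[RhH:1]<-1(<-[CH2:2]=[CH:4]1CCC(N(C(OC(C)(C)C)=O)OC(=O)OC(C)(C)C)=O)(<-[C-]#[O+])(<-[P](C(C)C)(C(C)C)C(C)C)<-[C-:3]#[O+]>>[Rh:1](<-[P](C(C)C)(C(C)C)C(C)C)(<-[C-]#[O+])(<-[C-:3]#[O+])[C@H:4]([CH3:2])CCC(N(OC(OC(C)(C)C)=O)C(=O)OC(C)(C)C)=O`

The ligands on Rh1 at the start include triisopropylphosphine and two carbon monoxide ligands. Rh1 also carries H1 and the side-on alkene C2-C4, with C2 as the end carbon. From C4 a chain of two methylene groups leads to a carbonyl on a nitrogen, and that nitrogen bears a tert-butoxycarbonyl group and a tert-butoxycarbonyloxy group. What happens here is a hydride shift from rhodium to the end carbon of a bound alkene. By the drawing, C2-H1 forms, and Rh1-H1 and Rh1-C2 break. Coordinates and energies were produced by OrbMol v2 (a neural network potential).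

The drawing leaves us some questions. Which arrangement around Rh1 do we follow? How must the alkene move before H1 can leave the metal? How far has H1 travelled at the top of the climb, and what does the metal still hold of the alkene there?

One arrangement of the ligands was computed. At the start the alkene lies across the line from Rh1 to H1, so its turn is part of the climb. We follow H1 first. Rh1-H1 moves from 1.56 Å at the start to 1.62 Å in the transition state, and C2-H1 moves from 1.60 Å at the saddle to 1.09 Å at the end. Now we turn to the ring of Rh1, H1, C2 and C4 at the top. Rh1-C2 comes to 2.24 Å in the transition structure, and Rh1-C4 is 2.15 Å at the saddle point. The angle Rh1-H1-C2 measures 88° in the transition state, and the angle C4-Rh1-H1 is 77° at the transition state. Between the alkene carbons we read another distance: at the saddle point C4-C2 comes to 1.43 Å; it is 1.39 Å at the start and 1.53 Å at the end. We keep an eye on one carbon monoxide ligand as well: Rh1-C3 moves from 1.92 Å at the start to 1.96 Å at the saddle and to 1.88 Å at the end.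

OrbMol v2 aims to copy ωB97M-V/def2-TZVPD; a small network taught at that level on like steps corrected the electronic energies. With that correction in hand, we turn to the energies. The zero is the starting minimum, with gas-phase electronic energy. From the start we read off a 13.7 kcal/mol barrier. The path was followed from one starting conformer. The second minimum sits 4.1 kcal/mol below the first. The end carries a barrier of 17.8 kcal/mol for the way back. The electronic energies hold no zero-point energy, and a hydrogen moves in this step. Only this one step of the cycle was computed.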